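In `N#CC[C:4](CC#N)=[C:6]=O.C[C:5]#[CH:8]>>C[C:5]1=[CH:8][C:4](CC#N)(CC#N)[C:6]1=O`, two cyanomethyl groups sit on C4, a methyl group sits on C5, and C8 carries one hydrogen.

As drawn, from left to right, this step is a [2+2] cycloaddition of a ketene with an alkyne to a cyclobutenone.

What are the molecules on the two sides? The left side has two molecules: a ketene, in which C4 is doubly bonded to C6 and C6 is doubly bonded to oxygen, and an alkyne with a methyl group at one end and a hydrogen at the other. The right side has one molecule, which holds a four-membered ring and a carbonyl group.

Which bonds are new? C4-C8 forms, joining the ketene carbon that bears the cyanomethyl groups to the alkyne carbon that bears the hydrogen. C6-C5 forms, joining the ketene carbon that bears the oxygen to the alkyne carbon that bears the methyl group.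

Which bonds are gone? No atom leaves any partner. C4-C6, a double bond in the ketene, drops to a single bond. C5-C8 is a triple bond on the left and a double bond on the right.

What surrounds the reacting atoms on the product side? C4 has four carbon neighbours: C6, C8 and the methylene carbons of its two cyanomethyl groups. C6 is the carbonyl carbon, bonded to C4 and C5.

The energies are electronic, in the gas phase; by reaction energy is meant the difference between the separate, relaxed molecules of the two sides; both levels are run on one set of geometries, from B3LYP-D3(BJ)/def2-SVP.

For this step the calculation gives a reaction energy of -42.2 kcal/mol at M06-2X/def2-TZVP and of -46.2 kcal/mol at ωB97M-V/def2-TZVP; the shift is -4.0 kcal/mol.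

In this class, with 76 steps counted, the same change of level shifts the reaction energy by -3.7 kcal/mol in the median, by -4.7 kcal/mol to -2.7 kcal/mol in eight of ten; this step, one of those counted, lies inside that span.

With a further step of this class in hand, the class's rule gives its reaction energy at ωB97M-V/def2-TZVP as the one at M06-2X/def2-TZVP less 3.7 kcal/mol; the margin is 1.0 kcal/mol, as far as that span reaches from the median; such a margin covers the move from one level to the other and says nothing of the error left at the second.

On this step: -42.2 kcal/mol less 3.7 kcal/mol gives -45.9 kcal/mol; the calculation at ωB97M-V/def2-TZVP has -46.2 kcal/mol; the difference, 0.3 kcal/mol, is inside the margin.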